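Groups at the reacting atoms come off the drawing, so the drawing goes down straight away: `O=c1o[cH:8][cH:2][cH:7][c:4]1Cl.CS[C:9]#[CH:6]>>CS[C:9]1=[CH:6][C@@H:8]2OC(=O)[C@@:4]1(Cl)[CH:7]=[CH:2]2`.

As drawn, from left to right, this step is a Diels-Alder reaction of a 2-pyrone with an alkyne.

The pyrone ring has six atoms, five carbons and one oxygen. In it, C4 carries the chlorine and is bonded to the carbonyl carbon, while C8 carries a hydrogen and is bonded to the ring oxygen. C7 and C2, each with one hydrogen, link C4 to C8. The other molecule is a terminal alkyne: C9 bears a methylthio group through its sulfur, and C6 bears a hydrogen.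

The product side is one bicyclic lactone. C4 and C8 are its bridgeheads, with three bridges of two atoms each between them: C9-C6, C7-C2, and the carbonyl carbon with the ring oxygen. Two bonds are new, C4-C9 and C8-C6. In the product, C4 has chlorine, the carbonyl carbon, C7 and C9 as neighbours; C8 has hydrogen, the ring oxygen, C2 and C6.

No link between two atoms is gone outright. C9-C6 is a triple bond in the alkyne and a double bond in the product. With the pyrone written with double bonds at C2-C8 and C4-C7, those two drop to single bonds, and C7-C2 rises to a double bond.

Reaction energies are differences between the separate, relaxed molecules of the two sides; the comparison is of electronic energies in the gas phase; the geometries come from B3LYP-D3(BJ)/def2-SVP and stay the same at both levels.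

The reaction energy of this step is -26.0 kcal/mol at B3LYP/def2-SVP, -36.2 kcal/mol at B3LYP-D3(BJ)/def2-SVP; that is a shift of -10.2 kcal/mol.

Within the class, over 389 counted steps, the shift has its median at -9.0 kcal/mol; -10.6 kcal/mol to -7.8 kcal/mol holds eight of ten; this step, one of those counted, lies inside that span.

On a further step of the class, the estimate of the reaction energy at B3LYP-D3(BJ)/def2-SVP is the value at B3LYP/def2-SVP less 9.0 kcal/mol; 1.6 kcal/mol is the margin, that span's farthest reach from its median; that margin is on the change of level alone.

Worked on this step, -26.0 kcal/mol less 9.0 kcal/mol makes -35.0 kcal/mol; the calculation at B3LYP-D3(BJ)/def2-SVP has -36.2 kcal/mol, a gap of 1.2 kcal/mol, inside the margin.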